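`C/[N:5]=[C:2](O)\[C:9](C)=[CH:3]\N`

Student: If I swap the hydroxy group on C2 for an amino group, what happens to the ring closure?

Tutor: Begin with the ring of atoms in which the bonds change: N5, C2, C9 and C3, four atoms that meet in a ring at the transition state. For the hydroxy member the step is `C/[N:5]=[C:2](O)\[C:9](C)=[CH:3]\N>>C[N:5]1[C:2](O)=[C:9](C)[CH:3]1N`, and for the amino member it is `C/[N:5]=[C:2](N)\[C:9](C)=[CH:3]\N>>C[N:5]1[C:2](N)=[C:9](C)[CH:3]1N`. Read the chain from one end to the other. N5 carries a methyl group and is drawn with a double bond to C2. C2 is joined to C9, which bears a methyl group, and C9 is drawn with a double bond to C3, which bears an amino group. One bond forms, C3-N5. In the drawn product C2-N5 drops to a single bond, C9-C3 drops to a single bond, and C2-C9 rises to a double bond.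

Now the change itself. The varied group stands on C2, an atom of the reacting ring and the direct neighbour of N5. C2 takes no part in the new bond, but two of the bonds whose order changes run through it. Everything else in the two molecules is drawn alike.

That leaves several questions. How high is each barrier? Where along the path does each saddle point lie? Does the group on C2 alter the charges on the two atoms that join? Where does each step end?

A word on conventions before any energy: unless something else is named, an energy here is an electronic energy at ωB97M-V/def2-TZVP on geometries from B3LYP-D3(BJ)/def2-SVP in the gas phase, and a barrier is counted from the minimum at the reactant end of the path. As for the barriers, from the amino member to the hydroxy member the barrier in electronic energy above the minimum at the reactant end of the path at ωB97M-V/def2-TZVP//B3LYP-D3(BJ)/def2-SVP in the gas phase goes up by 2.1 kcal/mol, from 43.2 kcal/mol to 45.3 kcal/mol.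

Turn to the saddle points. The calculation finds that the transition state is central in both members. The atoms to ask about next are C3 and N5, the two ends of the new bond. For the charges, bond orders are Wiberg bond orders in the IAO basis and charges are IAO charges, at B3LYP-D3(BJ)/def2-SVP. In the optimised structures the two members are about the same in the charge on C3 and the charge on N5, all at the transition state.

The far end of the path remains, where a four-membered ring has closed. At that end the reaction energy in electronic energy between the minima at the two ends of the path at ωB97M-V/def2-TZVP//B3LYP-D3(BJ)/def2-SVP in the gas phase for the amino member, 19.2 kcal/mol, is lower than that for the hydroxy member, 24.0 kcal/mol.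

You may also want each barrier on the energy surface of the geometries themselves. The hydroxy member has a barrier for the hydroxy member of 43.8 kcal/mol in electronic energy above the minimum at the reactant end of the path at B3LYP-D3(BJ)/def2-SVP in the gas phase. The amino member has a barrier for the amino member of 41.0 kcal/mol in electronic energy above the minimum at the reactant end of the path at B3LYP-D3(BJ)/def2-SVP in the gas phase.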